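How far, and which way, is the barrier of the step `C#[C:7][CH:1](C)[CH:5](C)[C:9](C)=O>>C/[CH:1]=[CH:5]\C.C#[C:7][C:9](C)=O` corrected, and what margin belongs on a further step of its class? At the saddle point the bonds change in a ring of four atoms: C7, C1, C5 and C9. In this step, as in every member of its class, a carbon-carbon bond forms, two carbon-carbon bonds break and a carbon-carbon single bond becomes a double bond; the members are steps that start from one molecule, all from two public data sets and recomputed here. In the steps of one class the same bonds change and the same ones share an atom; the members have at most 10 non-hydrogen atoms.

The reactant `C#[C:7][CH:1](C)[CH:5](C)[C:9](C)=O` is one open chain. A terminal alkyne stands at one end, with C7 as its inner carbon, and the outer alkyne carbon bears one hydrogen. C7 is bonded to C1, C1 to C5, and C5 to the carbonyl carbon C9. C1 bears a methyl group and one hydrogen, and C5 bears the same pair. C9 carries the carbonyl oxygen and a methyl group. In the reactant, C1 and C5 stand between C7 and C9. C1-C7 breaks, which parts the alkyne unit from C1. C5-C9 breaks, which parts the carbonyl carbon from C5. C9-C7 forms, and C5-C1 rises to a double bond. One molecule becomes two. The new double bond belongs to `C/[CH:1]=[CH:5]\C`, with the two methyl groups drawn cis across it and one hydrogen on each of C1 and C5. The new bond between C7 and C9 belongs to `C#[C:7][C:9](C)=O`, where the alkyne carbon C7 now bears the carbonyl carbon.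

Both barriers count from the minimum at the reactant end of the path, at B3LYP-D3(BJ)/def2-SVP, with geometries and harmonic frequencies of that level, as an ideal gas at 298.15 K and 1 atm; in this class one molecule passes through the saddle point. From electronic to Gibbs free energy a barrier adds three changes: zero-point energy, thermal enthalpy, and entropy times minus the temperature. A correction of -1.8 kcal/mol leads from this step's barrier of 80.3 kcal/mol in electronic energy to 78.5 kcal/mol in free energy. Over 406 counted steps of the class: a median correction of -2.1 kcal/mol, -3.5 kcal/mol to -1.0 kcal/mol for four in five; this step's correction lies inside that range. A margin of 1.4 kcal/mol around the electronic barrier less 2.1 kcal/mol took in at least four in five of these steps: keep it for a further step. For this step the median correction gives 78.2 kcal/mol, the computed barrier 78.5 kcal/mol: a gap of 0.3 kcal/mol, inside the margin.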